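Five atoms form the ring in which the bonds change, and the drawn step holds them all: `CC[C:7]#[N+:4][N-:2]C.CO[C:8](C)=[CH2:1]>>CC[C:7]1=[N:4][N:2](C)[CH2:1][C@:8]1(C)OC`. The step drawn here, read from left to right, is a 1,3-dipolar cycloaddition of a nitrile imine to an alkene. Read round the ring, they are C7, N4, N2, C1 and C8. C7 carries an ethyl group and a triple bond to the positively charged N4; N2 carries the negative charge and a methyl group. In the other molecule, C8 bears a methyl and a methoxy group and a double bond to the methylene carbon C1. Two bonds form, C7-C8 and N2-C1, while C7-N4 drops to a double bond and C8-C1 drops to a single bond.

What has to be known before a barrier for this means anything? Which energy, counted from where, at which level, in which medium? Unless something else is named, barriers are counted from the separated molecules and given in electronic energy, in the gas phase, at ωB97M-V/def2-TZVP//B3LYP-D3(BJ)/def2-SVP. The calculation gives a barrier that comes to 11.5 kcal/mol in electronic energy above the separated molecules at ωB97M-V/def2-TZVP//B3LYP-D3(BJ)/def2-SVP in the gas phase.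

Does that number outlast a change in the kind of energy? Zero-point energy brings a barrier that comes to 12.3 kcal/mol in electronic energy with zero-point energy above the separated molecules at ωB97M-V/def2-TZVP//B3LYP-D3(BJ)/def2-SVP in the gas phase. Enthalpy brings a barrier that comes to 11.8 kcal/mol in enthalpy above the separated molecules at ωB97M-V/def2-TZVP//B3LYP-D3(BJ)/def2-SVP in the gas phase. In free energy the step faces a barrier that comes to 25.5 kcal/mol in free energy (harmonic, 1 atm) above the separated molecules at ωB97M-V/def2-TZVP//B3LYP-D3(BJ)/def2-SVP in the gas phase. How much hangs on the soft vibrations? The treatment of low modes after Grimme places each vibration's entropy between that of a harmonic oscillator and that of a free rotor, the softer the vibration the closer to the rotor, and leaves zero-point energy and enthalpy harmonic. That treatment yields a barrier that comes to 25.9 kcal/mol in free energy (low modes after Grimme, 1 atm) above the separated molecules at ωB97M-V/def2-TZVP//B3LYP-D3(BJ)/def2-SVP in the gas phase. And the standard state? The other standard state brings a barrier that comes to 23.6 kcal/mol in free energy (harmonic, 1 M) above the separated molecules at ωB97M-V/def2-TZVP//B3LYP-D3(BJ)/def2-SVP in the gas phase. With Grimme's low modes, that state gives a barrier that comes to 24.0 kcal/mol in free energy (low modes after Grimme, 1 M) above the separated molecules at ωB97M-V/def2-TZVP//B3LYP-D3(BJ)/def2-SVP in the gas phase.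

Does the barrier depend on the level? Same geometries, other levels: on the geometries optimised at B3LYP-D3(BJ)/def2-SVP, the saddle point's and those of the minima on both sides, the barrier in electronic energy above the separated molecules in the gas phase comes to 7.2 kcal/mol at B3LYP-D3(BJ)/def2-SVP, 6.0 kcal/mol at B3LYP-D3(BJ)/6-31G(d), 13.6 kcal/mol at ωB97X-D/def2-TZVP and 11.5 kcal/mol at ωB97M-V/def2-TZVP. Each change of level is a shift of its own. In electronic energy in the gas phase, the change from B3LYP-D3(BJ)/def2-SVP to B3LYP-D3(BJ)/6-31G(d)//B3LYP-D3(BJ)/def2-SVP lowers the barrier, counted from the separated molecules, by 1.2 kcal/mol. In electronic energy in the gas phase, the change from B3LYP-D3(BJ)/def2-SVP to ωB97X-D/def2-TZVP//B3LYP-D3(BJ)/def2-SVP raises the barrier, counted from the separated molecules, by 6.4 kcal/mol.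

What of a continuum medium around the molecules? Each model needs its own answer. The barrier, counted from the separated molecules, rises by 2.7 kcal/mol on the way from the gas phase into a conductor-like polarizable continuum model of acetonitrile, at B3LYP-D3(BJ)/def2-SVP, in electronic energy. The barrier, counted from the separated molecules, rises by 2.7 kcal/mol on the way from the gas phase into the SMD (solvation model based on density) continuum model of acetonitrile, at B3LYP-D3(BJ)/def2-SVP, in electronic energy. For the second solvent, the barrier, counted from the separated molecules, rises by 1.5 kcal/mol on the way from the gas phase into a conductor-like polarizable continuum model of toluene, at B3LYP-D3(BJ)/def2-SVP, in electronic energy. The barrier, counted from the separated molecules, rises by 1.6 kcal/mol on the way from the gas phase into the SMD (solvation model based on density) continuum model of toluene, at B3LYP-D3(BJ)/def2-SVP, in electronic energy.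

Where does the step lead? The step has a -52.8 kcal/mol reaction energy in electronic energy between the minima at the two ends of the path at B3LYP-D3(BJ)/def2-SVP in the gas phase. The same step shows a -60.4 kcal/mol reaction energy in electronic energy between the minima at the two ends of the path at ωB97M-V/def2-TZVP//B3LYP-D3(BJ)/def2-SVP in the gas phase.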